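In `COC(=O)[C:6]1=[C:3](c2ncco2)[C@H:4]2[CH:5]=[CH:7][C@@H:2]1[CH2:1][CH2:8]2` the ester group sits on C6 and the oxazole ring on C3, the two ends of one ring double bond. C6 is joined to the bridgehead C2, and C3 to the bridgehead C4. C5 and C7 carry only hydrogen and are joined by the other ring double bond, while the two-carbon bridge of C1 and C8 spans C2 and C4.

The step as drawn is `COC(=O)[C:6]1=[C:3](c2ncco2)[C@H:4]2[CH:5]=[CH:7][C@@H:2]1[CH2:1][CH2:8]2>>COC(=O)[c:6]1[c:3](-c2ncco2)[cH:4][cH:5][cH:7][cH:2]1.[CH2:1]=[CH2:8]`. C4-C8 and C2-C1 break. C1-C8 rises to a double bond in the ethylene that leaves. The six carbons C2 to C7 remain as a benzene ring, with the ester group and the oxazole ring on neighbouring carbons. The step drawn here, read from left to right, is a retro-Diels-Alder loss of an alkene from a bicyclooctadiene to an arene.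

From these structures, what should the path look like? The forecaster reasoned that both bonds would lengthen at once through a single cyclic transition state, with one stage and no intermediate. The forecaster argued that the benzene ring left behind would give a large driving force. It reasoned that such a driving force would place the transition state early. The barrier should then lie lower than in a like step that returns an ordinary diene. The two bonds were expected to differ as well. The forecaster reasoned that stretching a bridge bond would build radical or allylic character at the ring carbon it leaves. It expected the ester group on C6 to stabilise that character at C2 better than the oxazole ring would at C4, a pairing that is probably mistaken, since allylic conjugation would instead link C2 to the oxazole ring and C4 to the ester group. On the forecaster's premise, C2-C1 should run ahead of C4-C8.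

In the calculation's numbers from here on, unless something else is named, an energy here is an electronic energy at B3LYP-D3(BJ)/def2-SVP in the gas phase, and a barrier is counted from the minimum at the reactant end of the path. The bond orders are of Wiberg's kind, in the IAO basis. The bonds to look at are C4-C8 and C2-C1. 4% into the stretch of the path in which the bonds change, the electronic energy at B3LYP-D3(BJ)/def2-SVP in the gas phase stands at 7.7 kcal/mol above the minimum at the reactant end of the path; C4-C8 is 1.72 Å long (bond order 0.88), C2-C1 is 1.70 Å long (0.89).

How high is the barrier? The climb comes out as a 29.8 kcal/mol barrier in electronic energy above the minimum at the reactant end of the path at B3LYP-D3(BJ)/def2-SVP in the gas phase. Beside it stands a 35.6 kcal/mol barrier in electronic energy above the minimum at the reactant end of the path at ωB97M-V/def2-TZVP//B3LYP-D3(BJ)/def2-SVP in the gas phase. The blind forecast of 32.0 kcal/mol for the barrier in electronic energy above the minimum at the reactant end of the path at B3LYP-D3(BJ)/def2-SVP in the gas phase was 2.2 kcal/mol too high.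

Does the path run in one stage or in several? The blind forecast that the path would run in one stage holds: along the path the bonds change in one stage.

Where does the transition state lie? The transition state lies at 44% of the stretch of the path in which the bonds change. The blind forecast that the transition state would be early does not hold: judged by how far the bond changes have come, the transition state is central.

Do C4-C8 and C2-C1 change together or one after the other? The forecast that C2-C1 would change before C4-C8 along the path does not hold: along the path C4-C8 and C2-C1 change together. C4-C8 is half changed at 43% of the stretch of the path in which the bonds change, and C2-C1 is half changed at 44% of that stretch. At the transition state, C4-C8 and C2-C1 are about equally far along.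

C4-C8 and C2-C1 are again the bonds to look at on the far side of the transition state. 98% into the stretch of the path in which the bonds change, the electronic energy at B3LYP-D3(BJ)/def2-SVP in the gas phase stands at 10.2 kcal/mol above the minimum at the reactant end of the path; C4-C8 is 2.63 Å long (bond order 0.05), C2-C1 is 2.61 Å long (0.05). At 98% of that stretch the path is not yet at its end: the energy there lies 13.2 kcal/mol above the minimum at the product end of the path. The calculation gives a reaction energy of -3.0 kcal/mol in electronic energy between the minima at the two ends of the path at B3LYP-D3(BJ)/def2-SVP in the gas phase.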